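`CC(=O)[N-:5][N+:8](C)=[CH2:7].CCO[C:9]#[CH:1]`

The question is what exchanging the methyl group on C9 of the alkyne for an ethoxy group does to the cycloaddition with the dipole `[CH2:7]=[N+:8](C)[N-:5]C(C)=O`. The dipole carries an acetyl group on N5, a methyl group on N8 and a bare methylene end at C7. The two alkynes, `[CH:1]#[C:9]OCC` and `[CH:1]#[C:9]C`, each have a hydrogen on C1, and C9 bears the ethoxy or the methyl group. C7-C1 and N5-C9 form. The varied group stands directly on C9, an atom that gains a bond. The product `CCOC1=CCN(C)N1C(C)=O` holds a five-membered ring, and the methyl product `CC(=O)N1C(C)=CCN1C` holds the same ring.

The forecaster reasoned that the acetyl group would draw density from the dipole and leave C7 as its electrophilic end. An ethoxy group should push oxygen lone-pair density onto C1 and should help C7-C1 to form early. Any positive character at C9 should find support in the adjacent oxygen. A methyl group would give only weak help. The forecaster concluded that the donor effect would dominate and give the ethoxy member the lower barrier. It also guessed a size for the gap between the two barriers.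

Barriers are counted from the separated molecules; unless something else is named they are given in electronic energy, in the gas phase, at ωB97M-V/def2-TZVP//B3LYP-D3(BJ)/def2-SVP. The blind forecast that the ethoxy member would have the lower barrier holds: the barrier in electronic energy above the separated molecules at ωB97M-V/def2-TZVP//B3LYP-D3(BJ)/def2-SVP in the gas phase for the methyl member, 14.0 kcal/mol, is higher than that for the ethoxy member, 9.9 kcal/mol. On the size of the gap, the blind forecast of 3.0 kcal/mol for the gap by which the ethoxy member would lie below the other, both barriers taken in electronic energy above the separated molecules at ωB97M-V/def2-TZVP//B3LYP-D3(BJ)/def2-SVP in the gas phase, came out 1.1 kcal/mol too small, which counts as a hit. From one member to the other, the barrier in electronic energy above the separated molecules at ωB97M-V/def2-TZVP//B3LYP-D3(BJ)/def2-SVP in the gas phase of the ethoxy member lies 4.1 kcal/mol below that of the methyl member.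

Each member's transition state comes next. By bond order is meant the Wiberg bond order in the IAO basis, at B3LYP-D3(BJ)/def2-SVP. The transition state is early in both members. The varied group stands on C9. The bond to ask about next is N5-C9. In the calculation, N5-C9 has covered 19% of the way to its product bond order at the transition state of the methyl member, while N5-C9 has covered 14% of the way to its product bond order at the transition state of the ethoxy member.

The other forming bond is C7-C1. The two members are about the same in the mean share of their change in bond order that the two forming bonds have made and the share of its change in bond order that C7-C1 has made, all at the transition state. Within the ethoxy member, at the transition state of the ethoxy member, C7-C1 is further along than N5-C9. On how evenly the forming bonds change, the synchronicity at the transition state of the methyl member, 0.73, is larger than that at the transition state of the ethoxy member, 0.58.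

The step ends at the ring products. For these, the reaction energy in electronic energy between the separate, relaxed molecules of the two sides at ωB97M-V/def2-TZVP//B3LYP-D3(BJ)/def2-SVP in the gas phase for the ethoxy member, -69.8 kcal/mol, is lower than that for the methyl member, -62.7 kcal/mol. Last comes the method of the geometries themselves: the barrier in electronic energy above the separated molecules at B3LYP-D3(BJ)/def2-SVP in the gas phase for the ethoxy member, 5.0 kcal/mol, is lower than that for the methyl member, 8.8 kcal/mol.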